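`CC[N+:6](=[CH2:1])[O-:3].NC(=O)[CH:5]=[CH2:4]>>CC[N:6]1[CH2:1][C@@H:5](C(N)=O)[CH2:4][O:3]1`

`COC(=O)C[N+:6](=[CH2:1])[O-:3].NC(=O)[CH:5]=[CH2:4]>>COC(=O)C[N:6]1[CH2:1][C@H:5](C(N)=O)[CH2:4][O:3]1`

The two reactions shown share their class: either one, taken from left to right as drawn, is a 1,3-dipolar cycloaddition of a nitrone to an alkene.

The single change between the two structures is the group on N6: an ethyl group in the ethyl member, a (methoxycarbonyl)methyl group in the (methoxycarbonyl)methyl member. On the left-hand side of each reaction stand two separate molecules. One is the nitrone, in which N6 carries a formal positive charge and is joined to C1 by a double bond and to O3 by a single bond, while O3 carries a formal negative charge. The other is the alkene, with a double bond between C5 and C4 and a carbamoyl group on C5. On the right-hand side stands one neutral molecule with a five-membered ring. Its ring atoms, in sequence, are N6, C1, C5, C4 and O3. In both members, two bonds form: C1-C5 and O3-C4. C1-N6 drops to a single bond, and C5-C4 drops to a single bond. No pair of atoms bonded on the left-hand side is unbonded on the right-hand side. On each side, the changed group stands directly on N6, an atom whose bonds change. In the (methoxycarbonyl)methyl member, a methylene carbon joins the ester group to N6.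

Either member's reaction energy is a difference between the separate, relaxed molecules of the two sides: right-hand side less left-hand side; the four reaction energies are electronic energies, computed at B3LYP-D3(BJ)/def2-SVP; two reaction energies within 1.0 kcal/mol of each other are too close to call; otherwise the more negative one is named as the lower; the same structures, those optimised in the gas phase, are used in both media.

For the reaction energy in the gas phase the calculation returns -31.5 kcal/mol for the ethyl member and -34.5 kcal/mol for the (methoxycarbonyl)methyl member, so that the (methoxycarbonyl)methyl member lies 3.0 kcal/mol lower.

In a conductor-like polarizable continuum model of acetonitrile the ethyl member shows a reaction energy of -25.7 kcal/mol, the (methoxycarbonyl)methyl member one of -29.5 kcal/mol; the (methoxycarbonyl)methyl member's reaction energy is the lower of the two, by 3.8 kcal/mol.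

The difference, the (methoxycarbonyl)methyl member's reaction energy less the ethyl member's, is what a formal exchange would cost or give: the (methoxycarbonyl)methyl member's reaction forwards together with the ethyl member's backwards.

As the medium changes, the ethyl member's reaction energy shifts by +5.8 kcal/mol, the (methoxycarbonyl)methyl member's by +5.0 kcal/mol; that takes the difference from -3.0 kcal/mol to -3.8 kcal/mol: a change of 0.8 kcal/mol.

The count for this class covers 286 pairs built from 353 reactions: 0.7 kcal/mol is the median size of a difference's change, 3.9 kcal/mol that of a reaction energy's shift; in eight pairs out of ten the change is 1.4 kcal/mol or less; 195 pairs can be ranked in the gas phase, and in the conductor-like model of acetonitrile the ranking is unchanged in 161, reversed in none and lost, as too close, in 34; this pair is part of that count.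

If the pair is a new one of this class, carry the difference in the gas phase over unchanged; eight times out of ten the difference in the conductor-like model of acetonitrile lies within 1.4 kcal/mol of that; of the 195 ranked pairs the ranking survives in 161; single reaction energies are shifted at least twice as much, 3.9 kcal/mol against 0.7 kcal/mol in the median; whether the continuum model is right in itself, these counts do not say.

Carried over unchanged, this pair's difference would be off by 0.8 kcal/mol, within the 1.4 kcal/mol allowed; the (methoxycarbonyl)methyl member stays the lower member, in the gas phase and in the conductor-like model of acetonitrile.

How often such an estimate holds was counted on some computed cases of the class; for further cases it may hold less often.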